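`CC(=O)[C@@H:8](C)[CH2:6][N+:2](C)(C)[O-:9]`

The forecaster reasoned that O9 would act as an internal base and would pluck H8 from C8 in one motion. Let us put the structures on the board and follow that thought. We have `CC(=O)[C@@H:8](C)[CH2:6][N+:2](C)(C)[O-:9]`: C8 carries an acetyl group, a methyl group and H8, and it is joined to C6; C6 is joined to N2, which carries two methyl groups and O9. On the other side stand `[CH2:6]=[C:8](C)C(C)=O` and `C[N:2](C)[OH:9]`. H8-O9 forms, H8-C8 breaks, C6-N2 breaks, and C8-C6 rises to a double bond.

The forecaster pictured a cyclic arrangement of O9, N2, C6, C8 and H8 with no intermediate on the way. The forecaster argued that the acetyl group would make H8 acidic and that charge building on C8 would spread into the ketone. That should lower the barrier against an unactivated substrate, though the step should still need clear activation. The forecaster expected the transfer of H8 to O9 to run ahead of the cleavage of C6-N2. So H8 should already stand close to O9 at the saddle point, and C6-N2 should be only moderately stretched. The forecaster concluded that bond breaking and bond making would both be at a similar stage, so the transition state would be central.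

We turn to the calculation and begin with the geometry of the transition state, in which the acetyl carbonyl group is s-cis to the forming C8-C6 double bond. The optimised structure has an angle H8-C8-C6-N2 of -7° at the transition state. We follow H8 along the path and find H8-C8 measuring 1.11 Å at the reactant end of the path, then H8-C8 measuring 1.43 Å at the transition state. Its new bond to O9 comes to H8-O9 measuring 0.97 Å at the product end of the path, and the saddle point has H8-O9 measuring 1.20 Å at the transition state. The forecast of 1.27 Å for H8-O9 was 0.07 Å too long, which counts as a hit. The carbon-nitrogen bond comes next. Here we find C6-N2 measuring 1.53 Å at the reactant end of the path, then C6-N2 measuring 1.66 Å at the transition state. The forecast of 1.98 Å for C6-N2 was 0.32 Å too long.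

Now the electrons. The bond orders are of Wiberg's kind, in the IAO basis and the charges are IAO charges, at B3LYP-D3(BJ)/def2-SVP. O9 has a charge of -0.71 e on O9 at the reactant end of the path, then a charge of -0.51 e on O9 at the transition state. H8 has a charge of 0.17 e on H8 at the reactant end of the path, then a charge of 0.27 e on H8 at the transition state. The saddle point shows a bond order of 0.47 for H8-O9, a bond order of 0.39 for H8-C8 and a bond order of 0.74 for C6-N2. Beside these stands a bond order of 1.11 for C8-C6. As shares of the whole change, H8-O9 stands at 53% of its change in bond order, and H8-C8 stands at 56% of its change in bond order. For the bond to nitrogen, C6-N2 stands at 17% of its change in bond order. At the transition state, H8-C8 and H8-O9 are about equally far along, and at the transition state, H8-C8 is further along than C6-N2. The three forming and breaking bonds have made 42% of their change in bond order on average at the transition state. The blind forecast that the transition state would be central holds: this is a central transition state.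

That leaves the energy. The level is ωB97M-V/def2-TZVP//B3LYP-D3(BJ)/def2-SVP in the gas phase and the energies are given in electronic energy, unless something else is named; a barrier is counted from the reactant at its lowest located minimum. From one side of the reaction to the other, the calculation has a reaction energy in electronic energy between the separate, relaxed molecules of the two sides at ωB97M-V/def2-TZVP//B3LYP-D3(BJ)/def2-SVP in the gas phase that comes to 5.1 kcal/mol. For the climb to the saddle point, the barrier in electronic energy above the reactant at its lowest located minimum in the gas phase, always with the saddle point and the minima on both sides as optimised at B3LYP-D3(BJ)/def2-SVP, comes to 9.5 kcal/mol at B3LYP-D3(BJ)/def2-SVP, 12.2 kcal/mol at B3LYP-D3(BJ)/def2-TZVP, 14.4 kcal/mol at M06-2X/6-31G(d), 7.8 kcal/mol at PBE0-D3(BJ)/def2-SVP and 14.3 kcal/mol at ωB97M-V/def2-TZVP. The blind forecast of 23.0 kcal/mol for the barrier in electronic energy above the reactant at its lowest located minimum at ωB97M-V/def2-TZVP//B3LYP-D3(BJ)/def2-SVP in the gas phase was 8.7 kcal/mol too high.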